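Let us start with what is drawn. The reactant `C[N:7]1[C:4](=O)[CH2:8][C@H:1]1c1cccc(Cl)c1` is a four-membered ring made of N7, C4, C8 and C1. N7 carries a methyl group, C4 carries the carbonyl oxygen, C8 is a methylene, and C1 bears the aryl ring with chlorine in the meta position. In this step C8-C4 breaks and C1-N7 breaks. C8-C1 rises to a double bond, and N7-C4 rises to a double bond. What leaves the board is `CN=C=O` and `C=Cc1cccc(Cl)c1`.

How high is the climb, judged from the structures alone? The forecaster reasoned that two sigma bonds would have to be cleaved while the new pi bonds were only partly there. It reasoned that the benzylic position at C1 could carry developing radical or cationic character, and that the aryl group should therefore take something off the cost. For the reaction energy, the forecaster argued that a conjugated alkene and a cumulated product would pay back part of the two lost sigma bonds, but it thought that the payback would be incomplete.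

Now we need a convention: energies are given in electronic energy at ωB97M-V/def2-TZVP//B3LYP-D3(BJ)/def2-SVP in the gas phase, unless something else is named, and a barrier is counted from the reactant at its lowest located minimum. For this saddle point we obtain a barrier of 54.1 kcal/mol in electronic energy above the reactant at its lowest located minimum at ωB97M-V/def2-TZVP//B3LYP-D3(BJ)/def2-SVP in the gas phase. On the height of the climb, the blind forecast of 52.0 kcal/mol for the barrier in electronic energy above the reactant at its lowest located minimum at ωB97M-V/def2-TZVP//B3LYP-D3(BJ)/def2-SVP in the gas phase lies 2.1 kcal/mol under the calculated value. The calculation finds a reaction energy of 18.8 kcal/mol in electronic energy between the separate, relaxed molecules of the two sides at ωB97M-V/def2-TZVP//B3LYP-D3(BJ)/def2-SVP in the gas phase. The blind forecast of 14.0 kcal/mol for the reaction energy in electronic energy between the separate, relaxed molecules of the two sides at ωB97M-V/def2-TZVP//B3LYP-D3(BJ)/def2-SVP in the gas phase lies 4.8 kcal/mol under the calculated value.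

We walk through the kinds of energy next. With the vibrational ground level counted in, going from electronic energy to electronic energy with zero-point energy at B3LYP-D3(BJ)/def2-SVP in the gas phase lowers the barrier, counted from the reactant at its lowest located minimum, by 2.5 kcal/mol. The enthalpy of activation is the difference in enthalpy between the saddle point and the reactant, thermal terms included. Here we write a barrier of 51.6 kcal/mol in enthalpy above the reactant at its lowest located minimum at ωB97M-V/def2-TZVP//B3LYP-D3(BJ)/def2-SVP in the gas phase. Next on the board comes a barrier of 51.9 kcal/mol in free energy (harmonic, 1 atm) above the reactant at its lowest located minimum at ωB97M-V/def2-TZVP//B3LYP-D3(BJ)/def2-SVP in the gas phase. Changing the handling of the soft vibrations and the standard state leaves us with a barrier of 51.7 kcal/mol in free energy (low modes after Grimme, 1 M) above the reactant at its lowest located minimum at ωB97M-V/def2-TZVP//B3LYP-D3(BJ)/def2-SVP in the gas phase.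

Finally, the functional and basis set: keeping the structures of the saddle point and of the minima on both sides as B3LYP-D3(BJ)/def2-SVP gave them, the barrier in electronic energy above the reactant at its lowest located minimum in the gas phase is 49.3 kcal/mol at B3LYP-D3(BJ)/def2-SVP, 46.7 kcal/mol at B3LYP/6-31G(d), 53.1 kcal/mol at M06-2X/def2-TZVP, 54.9 kcal/mol at ωB97X-D/6-311+G(d,p) and 54.1 kcal/mol at ωB97M-V/def2-TZVP.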